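In `CC[C:3]#[N+:5][CH-:8][C:9](C)=[O:1]>>CC[c:3]1[n:5][cH:8][c:9](C)[o:1]1`, which bonds between the labelled atoms change, and what sits at the reacting atoms?

The step drawn here, read from left to right, is a ring closure of a C-acyl nitrile ylide to an oxazole.

One bond has to be made, C3-O1, and none has to be broken. C3-O1 joins the two ends of the open chain of the ylide: C3, the nitrile carbon, which carries the ethyl group, and O1, the carbonyl oxygen on C9, which carries the methyl group. In the ylide, C3-N5 is a triple bond, the formal positive charge stands on N5, and the formal negative charge stands on C8, which bears one hydrogen. In the oxazole, C3-N5 is a double bond and no atom bears a formal charge. C8-C9 rises to a double bond, and C9-O1 drops to a single bond. The product is a five-membered ring of O1, C3, N5, C8 and C9.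

Every barrier is taken from the reactant at its lowest located minimum; all barriers rest on electronic energies from B3LYP-D3(BJ)/def2-SVP; a solvent model enters by single points alone, on the geometries optimised in the gas phase. From the gas phase to a conductor-like polarizable continuum model of toluene this step's barrier goes from 1.6 kcal/mol to 2.1 kcal/mol, a shift of +0.5 kcal/mol with the change of medium. Looking at all 38 counted steps of this class, the barrier shifts by a median of +0.6 kcal/mol, in eight of ten steps by +0.3 kcal/mol to +0.9 kcal/mol; this step belongs to those counted and lies within that span. When a further step of the class is taken up, the barrier in the conductor-like model of toluene is estimated as the one in the gas phase plus 0.6 kcal/mol, in most cases within 0.3 kcal/mol, the span's greatest distance from the median; the margin tells how well the one medium's barrier can stand in for the other's, nothing on the continuum model's accuracy. Taking this step as the case, 1.6 kcal/mol plus 0.6 kcal/mol is 2.2 kcal/mol, beside 2.1 kcal/mol computed in the conductor-like model of toluene, so that 0.1 kcal/mol lies between the two, inside the margin; with nothing added the gap would be 0.5 kcal/mol.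

How often such an estimate holds was counted on some computed cases of the class; for further cases it may hold less often.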